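`CC[n:4]1[n:1][cH:6][n:8][n:5]1`

Seven tetrazoles are compared in this case, and each carries its varied group on N4, a ring nitrogen bonded to N1 and to N5. The ring as drawn has five atoms, N4, N1, C6, N8 and N5, with a hydrogen on C6. The ethyl member, `CC[n:4]1[n:1][cH:6][n:8][n:5]1>>CC[N-:4][N+:1]#[CH:6].[N:8]#[N:5]`, can stand for all of them. Two bonds break in the same step, C6-N8 and N4-N5. N8 and N5 leave as dinitrogen, `[N:8]#[N:5]`, while N4, N1 and C6 remain as an open chain, `CC[N-:4][N+:1]#[CH:6]`, with the negative charge drawn on N4 and the positive charge on N1. The varied group stays on N4 throughout, directly bonded to an atom of the breaking N4-N5 bond.

In all seven members a carbon atom is bonded to N4, and the members fall into three groups as drawn. Three bear an alkyl group: ethyl, methyl as in `C[n:4]1[n:1][cH:6][n:8][n:5]1`, and tert-butyl as in `CC(C)(C)[n:4]1[n:1][cH:6][n:8][n:5]1`. Three bear a six-membered ring joined through a ring carbon: phenyl, `c1ccc(-[n:4]2[n:1][cH:6][n:8][n:5]2)cc1`; 2-chlorophenyl, `Clc1ccccc1-[n:4]1[n:1][cH:6][n:8][n:5]1`, with chlorine on the ring carbon next to the point of attachment; and 3-pyridyl, `c1cncc(-[n:4]2[n:1][cH:6][n:8][n:5]2)c1`, whose ring nitrogen lies one carbon away from that point. The seventh, trifluoromethyl, `FC(F)(F)[n:4]1[n:1][cH:6][n:8][n:5]1`, places a carbon bearing three fluorines on N4.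

The forecaster reasoned that negative charge would build up on N4 at the transition state. It reasoned that the barrier would depend on how well the group on N4 could handle that charge. The forecaster expected that the trifluoromethyl member would have the lowest barrier because that group would pull density from N4. The ring-bearing members should come next because their rings could spread the charge. The forecaster judged that the 2-chlorophenyl member would sit below the 3-pyridyl member because the chlorine would pull density from close by and the twisted ring would cost the reactant dearly. The phenyl member was expected above both. The alkyl members should have the highest barriers because their groups would push density toward N4. The forecaster expected that tert-butyl would sit lowest among them because it would be compressed against the ring in the reactant and would find relief as the ring opens; it expected ethyl next and methyl at the top.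

For what follows, energies are given in electronic energy at ωB97M-V/def2-TZVP//B3LYP-D3(BJ)/def2-SVP in the gas phase, unless something else is named, and a barrier is counted from the reactant at its lowest located minimum. On the ordering of the seven: the blind forecast that the barriers would rise in the order the trifluoromethyl member, the 2-chlorophenyl member, the 3-pyridyl member, the phenyl member, the tert-butyl member, the ethyl member and the methyl member holds as far as the calculation tells them apart: in rising order of the barrier in electronic energy above the reactant at its lowest located minimum at ωB97M-V/def2-TZVP//B3LYP-D3(BJ)/def2-SVP in the gas phase: the trifluoromethyl member, 38.4 kcal/mol; the 2-chlorophenyl member, 46.4 kcal/mol, and the 3-pyridyl member, 47.1 kcal/mol, about the same; the phenyl member, 48.4 kcal/mol; the tert-butyl member, 52.2 kcal/mol, and the methyl member, 52.8 kcal/mol, and the ethyl member, 53.0 kcal/mol, about the same. The seven barriers span a range of 14.6 kcal/mol between the lowest and the highest value of the barrier in electronic energy above the reactant at its lowest located minimum at ωB97M-V/def2-TZVP//B3LYP-D3(BJ)/def2-SVP in the gas phase in the series.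

Now the reaction energies. In the calculation, in rising order of the reaction energy in electronic energy between the separate, relaxed molecules of the two sides at ωB97M-V/def2-TZVP//B3LYP-D3(BJ)/def2-SVP in the gas phase: the trifluoromethyl member, 11.3 kcal/mol; the 2-chlorophenyl member, 18.8 kcal/mol; the 3-pyridyl member, 21.1 kcal/mol; the phenyl member, 22.2 kcal/mol; the tert-butyl member, 26.4 kcal/mol, and the methyl member, 26.7 kcal/mol, and the ethyl member, 27.2 kcal/mol, about the same. Does the reaction energy go along with the barrier here?

Among the seven members, in every pair that differs in both, the lower barrier in electronic energy above the reactant at its lowest located minimum at ωB97M-V/def2-TZVP//B3LYP-D3(BJ)/def2-SVP in the gas phase goes with the lower reaction energy between the separate, relaxed molecules of the two sides.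

Attention now moves to the transition states themselves, and by bond order is meant the Wiberg bond order in the IAO basis, by charge the IAO charge, at B3LYP-D3(BJ)/def2-SVP. The transition state is late in all seven members. C6-N8 has made 59% of its change in bond order at the transition state of the trifluoromethyl member, and N4-N5 has made 81% of its change in bond order. A second case is the ethyl member: C6-N8 has made 62% of its change in bond order at the transition state of the ethyl member, and N4-N5 has made 77% of its change in bond order.

The optimised structures have N4-N5 at 2.31 Å at the transition state of the trifluoromethyl member, N4-N5 at 2.29 Å at the transition state of the 3-pyridyl member and N4-N5 at 2.28 Å at the transition state of the phenyl member. Next stand N4-N5 at 2.27 Å at the transition state of the 2-chlorophenyl member and N4-N5 at 2.22 Å at the transition state of the tert-butyl member. The remaining two members have N4-N5 at 2.22 Å at the transition state of the methyl member and N4-N5 at 2.22 Å at the transition state of the ethyl member. Does the N4-N5 distance at the transition state go along with the barrier?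

Among the seven members, in every pair that differs in both, the lower barrier in electronic energy above the reactant at its lowest located minimum at ωB97M-V/def2-TZVP//B3LYP-D3(BJ)/def2-SVP in the gas phase goes with the longer N4-N5 distance at the transition state; in four further pairs the barrier differs though that distance does not.

The charge on C6 comes next. The calculation assigns a charge of -0.04 e on C6 at the transition state of the trifluoromethyl member, a charge of -0.06 e on C6 at the transition state of the 2-chlorophenyl member and a charge of -0.06 e on C6 at the transition state of the 3-pyridyl member. Beside these stand a charge of -0.07 e on C6 at the transition state of the phenyl member and a charge of -0.09 e on C6 at the transition state of the ethyl member. The last two members carry a charge of -0.09 e on C6 at the transition state of the methyl member and a charge of -0.10 e on C6 at the transition state of the tert-butyl member. Does this charge go along with the barrier?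

Among the seven members, in every pair that differs in both, the lower barrier in electronic energy above the reactant at its lowest located minimum at ωB97M-V/def2-TZVP//B3LYP-D3(BJ)/def2-SVP in the gas phase goes with the less negative charge on C6 at the transition state; in six further pairs the barrier differs though that charge does not.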